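Seeing this ring, the forecaster thought of one event in which carbon dioxide would leave and the aryl group would cross from carbon to nitrogen. Let us put the whole step on the board: `O=[c:9]1[o:7][n:8][c:1](-[c:6]2c(F)c(F)c(F)c(F)c2F)[o:4]1>>O=[C:9]=[O:7].Fc1c(F)c(F)[c:6]([N:8]=[C:1]=[O:4])c(F)c1F`. Reading the drawing, C1 carries the pentafluorophenyl ring through C6, and the five-membered ring runs from C1 to O4, on to C9, on to O7, on to N8 and back to C1. C9 also bears an oxygen outside the ring. Three bonds break, namely N8-O7, C9-O4 and C6-C1, and one forms, C6-N8.

That is all the drawing tells us, and we go back to what the forecaster made of it. The forecaster reasoned that five fluorine atoms would leave the aryl ring poor in electrons. A ring like that should bridge the migration less well than a plain phenyl ring, and the barrier should be noticeably higher for it. The forecaster judged that a heterocycle of this kind would need heating to come apart, and it concluded that the fluorinated aryl group would push the barrier further up. For the geometry, the aryl carbon should stand partway across. C6-C1 should be stretched beyond a normal single bond, and C6-N8 should still be long. The forecaster expected bond breaking to be advanced at the transition state, and it expected the new bond to be incomplete. It concluded that the transition state would sit in the middle of the path.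

Now we open the calculation and take the structures in turn. It locates a saddle point with a single imaginary frequency of 405i cm-1.

We begin at the carbon that migrates. Along its old bond we have C6-C1 measuring 1.46 Å at the reactant end of the path and then C6-C1 measuring 1.52 Å at the transition state. The forecast of 1.78 Å for C6-C1 was 0.26 Å too long.

Next we look at the nitrogen end of the migration, where the finished bond gives us a reference. There we have C6-N8 measuring 1.38 Å at the product end of the path and then C6-N8 measuring 2.14 Å at the transition state. The forecast of 2.05 Å for C6-N8 was 0.09 Å too short, which counts as a hit.

We still owe the board the two ring bonds that let carbon dioxide go. The nitrogen-oxygen bond has N8-O7 measuring 1.40 Å at the reactant end of the path and then N8-O7 measuring 1.88 Å at the transition state. The bond from the carbonyl carbon into the ring has C9-O4 measuring 1.38 Å at the reactant end of the path and then C9-O4 measuring 2.17 Å at the transition state.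

Bond orders and charges are next: charges are IAO charges and bond orders are Wiberg bond orders in the IAO basis, at B3LYP-D3(BJ)/def2-SVP. Around the aryl carbon we have C6-C1 with a bond order of 0.85 at the transition state and C6-N8 with a bond order of 0.16. In the ring we have N8-O7 with a bond order of 0.40 and C9-O4 with a bond order of 0.17. The other two carbon-oxygen bonds carry C1-O4 with a bond order of 1.53 and O7-C9 with a bond order of 1.66. On the oxygen that ends up in the new cumulene with nitrogen, we write down a charge of -0.29 e on O4 at the reactant end of the path and then a charge of -0.46 e on O4 at the transition state. The other ring oxygen shows a charge of -0.20 e on O7 at the reactant end of the path and then a charge of -0.28 e on O7 at the transition state.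

How far has each bond come? C9-O4 has covered 82% of the way to its product bond order, and N8-O7 has covered 61% of the way to its product bond order. On the aryl side, C6-N8 has covered 14% of the way to its product bond order, and C6-C1 has covered 19% of the way to its product bond order. The four forming and breaking bonds have made 44% of their change in bond order on average. The blind forecast that the transition state would be central holds: the saddle point is central. The path has a single stage.

What about the sequence along that path? Along the path N8-O7 changes before C6-C1, and along the path C6-C1 lags behind C9-O4. Then there is the motion across the saddle point itself. Of the stretching of the four forming and breaking bonds in the imaginary mode, N8-O7 makes up 44%. Of the stretching of the four forming and breaking bonds in the imaginary mode, C6-C1 makes up 0%.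

Last comes the energy, the quantity everyone at the board has been waiting for. Before we quote any of it, we fix the terms: the level is ωB97M-V/def2-TZVP//B3LYP-D3(BJ)/def2-SVP in the gas phase and the energies are given in electronic energy, unless something else is named; a barrier is counted from the minimum at the reactant end of the path. For the step as a whole, we write down a reaction energy in electronic energy between the minima at the two ends of the path at ωB97M-V/def2-TZVP//B3LYP-D3(BJ)/def2-SVP in the gas phase that comes to -45.7 kcal/mol. The climb itself comes out as a barrier of 40.4 kcal/mol in electronic energy above the minimum at the reactant end of the path at ωB97M-V/def2-TZVP//B3LYP-D3(BJ)/def2-SVP in the gas phase. The blind forecast of 40.0 kcal/mol for the barrier in electronic energy above the minimum at the reactant end of the path at ωB97M-V/def2-TZVP//B3LYP-D3(BJ)/def2-SVP in the gas phase was 0.4 kcal/mol too low, which counts as a hit.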